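`C[C:1](c1ccccc1)=[N+:8]=[N-:3].N#C[C:2]#[CH:4]>>C[C@@:1]1(c2ccccc2)[N:8]=[N:3][C:2](C#N)=[CH:4]1`

`C[C:1](C#N)=[N+:8]=[N-:3].N#C[C:2]#[CH:4]>>C[C@@:1]1(C#N)[N:8]=[N:3][C:2](C#N)=[CH:4]1`

Each of the two reactions drawn here, read from left to right, is a 1,3-dipolar cycloaddition of a diazo compound to an alkyne.

The phenyl member and the cyano member share one alkyne, `N#C[C:2]#[CH:4]`: C4 is its terminal carbon and bears hydrogen, and C2 bears a cyano group. They also share the diazo unit of the other partner, in which C1 is double-bonded to the central nitrogen N8, with a formal positive charge, and N8 is double-bonded to the terminal nitrogen N3, with a formal negative charge. A methyl group stands on C1 in both. Two bonds form: C1-C4 closes one side of the new ring, and N3-C2 closes the other. No bond breaks. C1-N8 drops to a single bond, and C4-C2 is a triple bond in the alkyne and a double bond in the ring. The one group that is changed stands on C1: a phenyl ring in the phenyl member, `C[C:1](c1ccccc1)=[N+:8]=[N-:3]`, and a cyano group in the cyano member, `C[C:1](C#N)=[N+:8]=[N-:3]`. It therefore sits directly on an atom that gains a bond. Each product, `C[C@:1]1(c2ccccc2)[CH:4]=[C:2](C#N)[N:3]=[N:8]1` and `C[C@:1]1(C#N)[CH:4]=[C:2](C#N)[N:3]=[N:8]1`, is a five-membered ring of C1, N8, N3, C2 and C4, with a double bond between N8 and N3, another between C2 and C4, and no formal charges. C1 is a ring carbon there, with four single bonds: to the methyl group, the changed group, N8 and C4.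

A gap is called only where it is larger than 1.0 kcal/mol; one set of geometries, from B3LYP-D3(BJ)/def2-SVP, serves both kinds of energy, and the harmonic frequencies come from there too; every barrier below is computed at B3LYP-D3(BJ)/def2-SVP in the gas phase; both members' barriers are counted from the separated molecules; for the free energies every molecule counts as an ideal gas at 1 atm and 298.15 K; from two separated molecules a barrier in free energy also counts the free motion that is lost when the two move as one at the saddle point, which the electronic energy leaves out. For the phenyl member the barrier in electronic energy is 6.9 kcal/mol, for the cyano member it is 11.4 kcal/mol: the phenyl member has the lower barrier, by 4.5 kcal/mol. In free energy the calculation gives 18.5 kcal/mol for the phenyl member and 23.2 kcal/mol for the cyano member: the phenyl member has the lower barrier, by 4.7 kcal/mol. The change from electronic energy to free energy moves the phenyl member's barrier by +11.6 kcal/mol and the cyano member's by +11.8 kcal/mol; with its sign, as the cyano member's barrier less the phenyl member's, the gap reads +4.5 kcal/mol and then +4.7 kcal/mol: a move of 0.2 kcal/mol. Taking the counted pairs of the class together, 327 pairs of 313 reactions, a gap moves by 0.6 kcal/mol in the median where a barrier moves by 12.8 kcal/mol (sizes alone), and by 1.1 kcal/mol or less in eight pairs of ten; among the 226 pairs with a called gap in electronic energy the order is the same in free energy for 196, the other way round for none and too close to call for 30; the count takes in this pair too. Where a further pair of the class comes in, carry the gap over from electronic energy to free energy unchanged and allow 1.1 kcal/mol, which covers eight cases of ten; a single barrier is another matter: its median move, 12.8 kcal/mol, is at least twice the gap's, 0.6 kcal/mol; none of these numbers says how accurate the harmonic treatment is. For this pair the gap's move is 0.2 kcal/mol: within the 1.1 kcal/mol that covers eight cases of ten; and the order stands: the lower barrier is the phenyl member's in electronic energy and in free energy.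

How often such an estimate holds was counted on some computed cases of the class; for further cases it may hold less often.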